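Bonds to make and break, read off the labelled drawing: `C[C:8](=[CH2:5])[C:6](C1CCC1)=[N+:4]=[N-:1]>>C[C:8]1=[C:6](C2CCC2)[N:4]=[N:1][CH2:5]1`. The step drawn here, read from left to right, is a 1,5-electrocyclisation of a vinyldiazo compound to a 3H-pyrazole. The one bond that has to be made is C5-N1, between the methylene end of the alkene and the terminal nitrogen of the diazo group. No bond breaks as drawn. C5-C8 drops to a single bond, C6-N4 drops to a single bond, and C8-C6 rises to a double bond. In the starting diazo compound, C6 is the diazo carbon, and it also bears a cyclobutyl ring and the alkene carbon C8. C8 bears a methyl group and is double-bonded to the methylene carbon C5. N4 carries the formal plus charge and N1 the formal minus charge. New in the product is a five-membered ring closed by C5-N1. C5 is now a ring carbon with two hydrogens, bonded to N1 and C8, and neither nitrogen bears a formal charge. Electronic energies in the gas phase, barriers from the reactant at its lowest located minimum; both levels on geometries from B3LYP-D3(BJ)/def2-SVP. This step's barrier is 24.9 kcal/mol at B3LYP/def2-SVP and 25.1 kcal/mol at B3LYP-D3(BJ)/def2-SVP: it moves by +0.2 kcal/mol. In its class, 65 steps computed alike, the same change comes to -0.3 kcal/mol in the median and to between -0.7 kcal/mol and -0.1 kcal/mol in eight of ten: this step lies over the upper end of that span. The class's median move, -0.3 kcal/mol, is small: what counts on a next step of this class computed alike is the allowance: the barrier at B3LYP/def2-SVP with the median added came within 0.4 kcal/mol of the barrier at B3LYP-D3(BJ)/def2-SVP in eight of ten or more of these steps. With nothing added this step's barriers at B3LYP/def2-SVP and at B3LYP-D3(BJ)/def2-SVP lie 0.2 kcal/mol apart; once the median is added the distance is 0.5 kcal/mol (the sum: 24.6 kcal/mol): outside the allowance; on this step the median added makes the miss larger, not smaller. This step is not among the 65 steps counted.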